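The groups on and next to the reacting atoms can be read from the step as drawn: `N/[N:6]=[C:4](\O)[CH2:3][C:2](N)=O>>N[N:6]([C:2](N)=O)[C:4](O)=[CH2:3]`. The steps of its class are taken from two public data sets and computed anew: those in which the same pattern of bonds between the same elements forms, breaks and changes in order. In the reactant `N/[N:6]=[C:4](\O)[CH2:3][C:2](N)=O`, N6 carries an amino group through a nitrogen-nitrogen single bond and is joined by a double bond to C4. C4 bears a hydroxyl group and is also bonded to C3, a methylene carbon with two hydrogens. C3 links C4 to C2, the carbonyl carbon of a primary amide group, and C2 holds a doubly bonded oxygen and an amino group. The four reacting atoms thus make an open chain that runs N6, C4, C3, C2, with N6 and C2 at its two ends and no bond between them in the reactant. Two bonds are exchanged in this step. C2-C3 breaks, and the amide group, with its oxygen and its amino group intact, leaves the methylene carbon. N6-C2 forms, and the amide group is attached at nitrogen. C4-C3 rises to a double bond, and N6-C4 drops to a single bond. At the saddle point N6, C2, C3 and C4 form a ring of four atoms. The nitrogen-nitrogen bond, the carbon-oxygen bond of the hydroxyl group and the bonds from C2 to its oxygen and its amino nitrogen stand outside the list of changes, and as drawn no hydrogen changes its place. Reactant and product are therefore isomers. The product `[CH2:3]=[C:4](O)[N:6](N)[C:2](N)=O` has a methylene end at C3, and its C4 bears the hydroxyl group. N6 now bears three single-bonded partners: its amino group, C2 and C4.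

The geometries come from B3LYP-D3(BJ)/def2-SVP; the barriers, electronic energies in the gas phase, count from the minimum at the reactant end of the path. Between B3LYP/def2-SVP and B3LYP-D3(BJ)/def2-SVP this step's barrier moves by -0.3 kcal/mol: from 59.4 kcal/mol to 59.1 kcal/mol. Among the 282 steps of its class computed alike the median move is -0.1 kcal/mol; between -0.8 kcal/mol and +0.5 kcal/mol lie eight of ten: this step lies inside that span. Between B3LYP/def2-SVP and B3LYP-D3(BJ)/def2-SVP the class's median move is small, -0.1 kcal/mol: on a next step of this class computed alike it is the allowance that counts: 0.7 kcal/mol around the barrier at B3LYP/def2-SVP with the median added, as in eight of ten or more of these steps. On this step itself 59.4 kcal/mol with the median added gives 59.3 kcal/mol, 0.2 kcal/mol from the 59.1 kcal/mol at B3LYP-D3(BJ)/def2-SVP: within that allowance; with nothing added the two barriers lie 0.3 kcal/mol apart; this step is one of the 282 steps counted.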